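The bonds come up for me like this. I write the step down: `Oc1ccc(O)cc1C(O[C@@H]([C@H](C(O)=O)OC(c1c(ccc(OC[CH:2]=[CH2:3])[c:7]1)O)=O)C(=O)O)=O>>c1c2[c:7](c(C(=O)O[C@@H](C(O)=O)[C@H](OC(c3cc(O)ccc3O)=O)C(O)=O)c(O)c1)[C@H:2](CO2)[CH2:3]`. One bond has to form, C2-C7. None has to break. C3-C2 is drawn double on the left and single on the right, so C3-C2 turns into a single bond. In kind, the step is an attack of an aryl radical on an allyl group that closes a five-membered ring.

Now the neighbours. C7 is a ring carbon that carries the unpaired electron. On one side of C7 stands the ring carbon bearing the ester group. On the other side stands the ring carbon bearing the oxygen that holds the allyl group. That oxygen links through a methylene group to C2. C2 carries one hydrogen, and C3 carries two. The ester oxygen opens into a chain with two carboxylic acid groups and a second ester group. In the product, C3 is a methylene end with the unpaired electron, attached to the new ring at C2.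

I ask two things. How far apart are C2 and C7 at the saddle point? How long is C3-C2 there? The transition state has C2-C7 measuring 2.38 Å in the transition structure and a C3-C2 distance of 1.34 Å at the saddle point. Beside it I set a C3-C2 distance of 1.32 Å at the reactant end and a C3-C2 distance of 1.48 Å at the end of the path. The bond that closes the ring shows C2-C7 of length 1.53 Å at the path's end.

Now, how high is the step? For the energies, gas-phase electronic energy is meant, counted from the path's first minimum. OrbMol v2 (a neural network potential) produced both geometries and energies. The climb comes out as a barrier of 2.0 kcal/mol. And where does the step finish? The calculation puts it at a reaction energy of -33.7 kcal/mol, from start to end of the path. One starting conformer stands behind the barrier. The potential was fitted to ωB97M-V/def2-TZVPD.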